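I start with what is drawn. One partner is `Br[C:4]#[N+:7][O-:3]`. Its three reacting atoms stand in a row: C4, N7, O3. C4 carries the bromine. N7 has the formal positive charge, O3 the formal negative one. The other partner is `N#CCOC(=O)[CH:8]=[CH2:9]`. Its alkene is C8 and C9. C9 is the methylene end. C8 carries the ester group, and the ester oxygen goes on to a methylene with a cyano group.

Now the product, `N#CCOC(=O)[C@@H:8]1[O:3][N:7]=[C:4](Br)[CH2:9]1`. It holds a ring of five atoms: O3, N7, C4, C9, C8. I read the changes off the two drawings. C4-C9 forms. O3-C8 forms. C4-N7 drops to a double bond. C9-C8 drops to a single bond. The bromine stays on C4, the ester group stays on C8. Both formal charges are gone in the ring.

The reacting atoms at the saddle point form a ring of five atoms, and the acrylate unit is s-cis there.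

My questions, then. How high is the barrier? Where on the path does the transition state lie? Does the path have one stage or several? Where along the path does each new bond reach the middle of its change?

I need conventions. On the bonds, bond orders are Wiberg bond orders in the IAO basis and charges are IAO charges. On the energies, what follows is electronic energy at B3LYP-D3(BJ)/def2-SVP in the gas phase wherever nothing else is named, with each barrier counted from the complex of the two partners.

I walk from the reactant end and look at the two gaps that must close. In the calculation, 2% into the stretch of the path in which the bonds change, the electronic energy at B3LYP-D3(BJ)/def2-SVP in the gas phase stands at 6.8 kcal/mol above the complex of the two partners; C4-C9 is 2.59 Å long (bond order 0.06), O3-C8 is 2.68 Å long (0.04).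

Next I want the top. The computed path places it plainly: the transition state lies at 29% of the stretch of the path in which the bonds change. As for its character, judged by how far the bond changes have come, the transition state is early. The climb comes out as a barrier in electronic energy above the complex of the two partners at B3LYP-D3(BJ)/def2-SVP in the gas phase that comes to 10.7 kcal/mol. Single-point energies on the same geometries yield a barrier in electronic energy above the complex of the two partners at ωB97M-V/def2-TZVP//B3LYP-D3(BJ)/def2-SVP in the gas phase that comes to 13.8 kcal/mol.

Is there a stop on the way, an intermediate with one bond made? The path runs in one stage.

Now the two new bonds, each by itself. For the carbon-carbon bond, C4-C9 reaches half of its change at 43% of the stretch of the path in which the bonds change. For the carbon-oxygen bond, O3-C8 reaches half of its change at 59% of that stretch.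

I go on toward the product end. What I look at there is again the pair of ring-closing contacts, and where the energy stands against the complex. On that side of the path, 76% into the stretch of the path in which the bonds change, the electronic energy at B3LYP-D3(BJ)/def2-SVP in the gas phase stands at 15.0 kcal/mol below the complex of the two partners; C4-C9 is 1.60 Å long (bond order 0.91), O3-C8 is 1.97 Å long (0.62).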